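On seeing `CCOC(=O)[C:6]#[C:2][C@@H:5](C)[O:7][CH:8]=[CH2:1]>>CCOC(=O)[C:6]([CH2:1][CH:8]=[O:7])=[C:2]=[CH:5]C`, the eye goes to a chain of six atoms, C1, C8, O7, C5, C2 and C6, with a vinyl group at one end and an alkyne carbon at the other. The forecaster pictured one cyclic transition state, with C1 attacking C6 while O7-C5 cleaves.

As drawn, from left to right, this step is a propargyl Claisen-type [3,3]-sigmatropic rearrangement to an allene. In the computed transition state, the group on the carbon losing its bond to oxygen is pseudo-equatorial: seen along the breaking bond, it lies farther than that carbon's hydrogen from the carbon beyond the oxygen; the pseudo-axial arrangement was not computed, so this barrier is that of the pseudo-equatorial arrangement alone and is not shown to be the reaction's lowest.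

The drawing fixes the bookkeeping. C1-C6 forms and O7-C5 breaks. C8-O7 rises to a double bond and C1-C8 drops to a single bond. C5-C2 rises to a double bond and C2-C6 drops to a double bond. C5 carries a methyl group and C6 carries the ester group.

The forecaster reasoned that the gain of a strong carbon-oxygen double bond would make the step clearly exothermic. A step of that sort should have its transition state somewhat before the midpoint. The forecaster argued that a propargyl system would be more dissociative than an allyl one. The forecaster reasoned that the methyl-bearing C5 would stabilise developing positive character. The linear alkyne carbon C6 was thought to bend only reluctantly. The ester group should polarise the alkyne and accept charge at C6, and the methyl group should assist the bond breaking. The forecaster expected these effects to bring the barrier somewhat below that of simple aliphatic shifts. For geometry the forecaster expected a strongly stretched O7-C5 and a C1-C6 that was still long. Both partial bonds should stand roughly halfway along. The forecaster concluded that the transition state would be central.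

The energies come next. Barriers are counted from the minimum at the reactant end of the path; unless something else is named they are given in electronic energy, in the gas phase, at ωB97M-V/def2-TZVP//B3LYP-D3(BJ)/def2-SVP. The step as a whole comes to a reaction energy of -24.9 kcal/mol in electronic energy between the minima at the two ends of the path at ωB97M-V/def2-TZVP//B3LYP-D3(BJ)/def2-SVP in the gas phase. For the climb to the saddle point, the calculation gives a barrier of 29.0 kcal/mol in electronic energy above the minimum at the reactant end of the path at ωB97M-V/def2-TZVP//B3LYP-D3(BJ)/def2-SVP in the gas phase. The blind forecast of 27.0 kcal/mol for the barrier in electronic energy above the minimum at the reactant end of the path at ωB97M-V/def2-TZVP//B3LYP-D3(BJ)/def2-SVP in the gas phase was 2.0 kcal/mol too low, which counts as a hit. The path has a single stage.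

The geometry of the optimised structures speaks to the two partial bonds. The bond being made shows a C1-C6 distance of 2.17 Å at the transition state, and the path ends at a C1-C6 distance of 1.52 Å at the product end of the path. The blind forecast of 2.25 Å for C1-C6 at the transition state was 0.08 Å too long, which counts as a hit. The bond being broken starts from an O7-C5 distance of 1.42 Å at the reactant end of the path and reaches an O7-C5 distance of 1.72 Å at the transition state. The forecast of 1.95 Å for O7-C5 was 0.23 Å too long.

Bond orders give a second measure of the same structure. The charges are IAO charges and the bond orders are of Wiberg's kind, in the IAO basis, at B3LYP-D3(BJ)/def2-SVP. The two drawn changes appear as C1-C6 with a bond order of 0.34 at the transition state and O7-C5 with a bond order of 0.57. Around the ring, the saddle point has C8-O7 with a bond order of 1.31 and C1-C8 with a bond order of 1.53. The remaining pair in the ring stands at C5-C2 with a bond order of 1.29 and C2-C6 with a bond order of 2.32.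

How far have the two main bonds come? C1-C6 has made 34% of its change in bond order, and O7-C5 has made 39% of its change in bond order. O7-C5 and C1-C6 are about equally far along at the transition state. On average the two forming and breaking bonds stand at 37% of their change in bond order at the transition state. The blind forecast that the transition state would be central does not hold: this is an early transition state.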